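How does this sulfine add to the alkyne, and how high is the barrier on the way?

Start with the ring of atoms in which the bonds change, and read it off the reaction as drawn: `C[C:1](C)=[S+:9][O-:5].C[C:2]#[C:7]c1cccnc1>>C[C:1]1(C)[S:9][O:5][C:7](c2cccnc2)=[C:2]1C`. Five atoms make up that ring: C1, S9 and O5 of the sulfine, C2 and C7 of the alkyne. As drawn, from left to right, this step is a 1,3-dipolar cycloaddition of a sulfine (a thiocarbonyl oxide) to an alkyne.

Take the two molecules in turn, slowly, since every atom of that ring matters. In the sulfine, C1 carries two methyl groups and is doubly bonded to S9. S9 carries the formal positive charge and is joined to O5, which carries the formal negative charge. In the alkyne, C2 carries a methyl group, C7 carries the pyridine ring, and a triple bond joins the two carbons.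

Now compare the two sides of the arrow. Two bonds form. C1-C2 is the new bond from the carbon of the sulfine to the methyl-bearing carbon of the alkyne. O5-C7 is the new bond from the oxygen to the carbon that bears the pyridine ring. C1-S9 drops to a single bond. C2-C7, a triple bond on the left, stands as a double bond on the right.

That leaves three things open. Where on the path does the transition state lie? How high is it? And do C1-C2 and O5-C7 change together or one after the other?

Two conventions come in here. Unless something else is named, an energy here is an electronic energy at B3LYP-D3(BJ)/def2-SVP in the gas phase, and a barrier is counted from the complex of the two partners. For the bonds, by bond order is meant the Wiberg bond order in the IAO basis.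

Now follow the path from the reactant end toward the product end. As for its profile, the path has a single stage. Take the position of the saddle point: the transition state comes at 38% of the stretch of the path in which the bonds change. Judged by how far the bond changes have come, the transition state is early. The height of that saddle point is a barrier of 25.1 kcal/mol in electronic energy above the complex of the two partners at B3LYP-D3(BJ)/def2-SVP in the gas phase. Beside it stands a barrier of 32.2 kcal/mol in electronic energy above the complex of the two partners at ωB97M-V/def2-TZVP//B3LYP-D3(BJ)/def2-SVP in the gas phase.

Then look at the two bonds that close the ring, C1-C2 and O5-C7, with their lengths and their bond orders. In the calculation, at 51% of the stretch of the path in which the bonds change the electronic energy at B3LYP-D3(BJ)/def2-SVP in the gas phase is 22.5 kcal/mol above the complex of the two partners, with C1-C2 at 2.05 Å (bond order 0.54), O5-C7 at 2.08 Å (0.42). For the sequence of the two, C1-C2 reaches half of its change at 48% of the stretch of the path in which the bonds change, and O5-C7 reaches half of its change at 58% of that stretch.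

Then take the same two distances again: at 100% of the stretch of the path in which the bonds change the electronic energy at B3LYP-D3(BJ)/def2-SVP in the gas phase is 26.1 kcal/mol below the complex of the two partners, with C1-C2 at 1.59 Å (bond order 0.95), O5-C7 at 1.46 Å (0.97). The point at 100% of that stretch is not the path's end: its energy stands 18.5 kcal/mol above the minimum at the product end of the path. The calculation gives a -44.6 kcal/mol reaction energy in electronic energy between the minima at the two ends of the path at B3LYP-D3(BJ)/def2-SVP in the gas phase. A basis as small as def2-SVP describes oxidised sulfur poorly. B3LYP-D3(BJ)/def2-SVP puts this step's reaction energy too low: on the same geometries ωB97M-V/def2-TZVP gives -38.4 kcal/mol.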